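`CN(C)[CH2:7][C:2]([NH:1][c:4]1nc(-c2ccco2)nc(-n2cccn2)[cH:5]1)=[O:3]`

C2-N1 is the bond that turns. Here is the whole molecule: `CN(C)[CH2:7][C:2]([NH:1][c:4]1nc(-c2ccco2)nc(-n2cccn2)[cH:5]1)=[O:3]`

No bond forms or breaks: this is a rotation around the bond from carbon to nitrogen of an N-aryl amide. On the carbon end of that bond I see O3 and the methylene C7, which carries a dimethylamino group. On the nitrogen end I see H1 and C4, a carbon of a pyrimidine ring. That ring also carries a furan and a pyrazole. C4 and H1 trade places: C4 is on the side of O3 in the first minimum, H1 in the second minimum. The source of both geometries and energies is the neural network potential OrbMol v2.

The forecaster worked from the drawing alone. The start looked well stabilised to the forecaster: the usual trans secondary amide, with H1 reaching towards the dimethylamino nitrogen and the ring hydrogen on C5 touching O3. The end form seemed worse, as it gave up those contacts, pressed the ring against the methylene arm and set the carbonyl and nitrogen-hydrogen dipoles less favourably. The forecaster therefore placed it uphill, by more than for a plain anilide. The barrier was judged lower than in an alkyl amide, since the nitrogen lone pair already leaked into the electron-poor diazine and less amide resonance had to be lost, although breaking the contact with the amine added a little. At the saddle, the forecaster pictured the axis losing its partial double-bond character and the nitrogen pyramidalising, which stretched C2-N1.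

Now I want the energies. Gas-phase electronic energy is meant, measured from the starting form, save where noted. I find a saddle point 6.6 kcal/mol above the start in electronic energy. The path started from a single initial conformer. Then I look at the far end of the path. Counted from the start, the final form is 4.4 kcal/mol lower in electronic energy. I also note a barrier of 11.0 kcal/mol in electronic energy for the way back. I add the thermal terms and get 6.8 kcal/mol as the free energy of activation at 298 K (low modes treated after Grimme). The free energy of the step at 298 K comes to -3.6 kcal/mol.

Next I go to the turning bond itself. At the saddle point C2-N1 comes to 1.45 Å; it is 1.39 Å in the first minimum and 1.40 Å in the second minimum. I check the nitrogen at its end. The angle sum at N1 moves from 360° through about 350° at the transition state to 360°. The departure from flat about N1-C4 moves from about 15° in the first minimum to about 20° at the transition state and to about 5° in the second minimum. Then I read the dials that track the turn. The torsion angle O3-C2-N1-H1 reads 88° at the saddle, against about 170° in the first minimum and about 0° in the second minimum. The torsion O3-C2-N1-C4 reads -61° at the transition state, against about -5° in the first minimum and about 180° in the second minimum. I glance at the other bonds on C2. In the first minimum C2-O3 is 1.20 Å, at the saddle point 1.19 Å, in the second minimum 1.21 Å. C2-C7 moves from 1.53 Å through 1.51 Å at the transition state to 1.53 Å.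

I remind myself where these figures come from. The potential stands in for ωB97M-V in def2-TZVPD. I keep the route in mind too. Just one of the two ways over the top was computed. Last, I set the forecast beside the calculation. For the barrier in electronic energy the guess came to 15.0 kcal/mol, 8.4 kcal/mol too high. The guess for end minus start in electronic energy, 5.5 kcal/mol, lay 9.9 kcal/mol too high. The guess of 1.44 Å for the axis at the saddle point turned out 0.01 Å too short.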